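`CC(C)/[CH:3]=[CH:7]/[CH2:4][B:6]1OCCO1`

Note to self, keep this one straight: one saddle point, several barriers. Start from the drawing. The reactant has an isopropyl group on C3, and C3 is doubly bonded to C7. C7 is joined to the methylene carbon C4, and C4 carries B6, a boron held in a ring through two oxygens.

Drawn out, the step is `CC(C)/[CH:3]=[CH:7]/[CH2:4][B:6]1OCCO1>>CC(C)[C@@H:3]([CH:7]=[CH2:4])[B:6]1OCCO1`. Reading the two sides, B6-C3 forms and B6-C4 breaks. C4-C7 rises to a double bond, and C7-C3 drops to a single bond. In the product, C3 carries the isopropyl group, a hydrogen, the boron and a vinyl group.

The step drawn here, read from left to right, is a 1,3-borotropic shift of an allylboron compound.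

How high is the barrier of this step? What happens to that number as the kind of energy changes, and from which point is it counted?

Start with the plain version. Unless something else is named, an energy here is an electronic energy at ωB97M-V/def2-TZVP on geometries from B3LYP-D3(BJ)/def2-SVP in the gas phase, and a barrier is counted from the reactant at its lowest located minimum. The step faces a barrier of 40.3 kcal/mol in electronic energy above the reactant at its lowest located minimum at ωB97M-V/def2-TZVP//B3LYP-D3(BJ)/def2-SVP in the gas phase.

Zero-point energy comes in next, giving a barrier of 39.3 kcal/mol in electronic energy with zero-point energy above the reactant at its lowest located minimum at ωB97M-V/def2-TZVP//B3LYP-D3(BJ)/def2-SVP in the gas phase. Going from electronic energy to electronic energy with zero-point energy at B3LYP-D3(BJ)/def2-SVP in the gas phase moves the barrier, counted from the reactant at its lowest located minimum, by 1.0 kcal/mol, which counts as about the same.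

The enthalpy of activation is the enthalpy of the saddle point minus the enthalpy of the reactant. For this step the calculation arrives at a barrier of 38.6 kcal/mol in enthalpy above the reactant at its lowest located minimum at ωB97M-V/def2-TZVP//B3LYP-D3(BJ)/def2-SVP in the gas phase. Going from electronic energy to enthalpy at B3LYP-D3(BJ)/def2-SVP in the gas phase lowers the barrier, counted from the reactant at its lowest located minimum, by 1.7 kcal/mol.

The next stop is a barrier of 42.5 kcal/mol in free energy (harmonic, 1 atm) above the reactant at its lowest located minimum at ωB97M-V/def2-TZVP//B3LYP-D3(BJ)/def2-SVP in the gas phase. Going from electronic energy to free energy (harmonic, 1 atm) at B3LYP-D3(BJ)/def2-SVP in the gas phase raises the barrier, counted from the reactant at its lowest located minimum, by 2.2 kcal/mol.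

The treatment of low modes is the next thing to vary, and here the step has a barrier of 40.9 kcal/mol in free energy (low modes after Grimme, 1 atm) above the reactant at its lowest located minimum at ωB97M-V/def2-TZVP//B3LYP-D3(BJ)/def2-SVP in the gas phase. Going from electronic energy to free energy (low modes after Grimme, 1 atm) at B3LYP-D3(BJ)/def2-SVP in the gas phase moves the barrier, counted from the reactant at its lowest located minimum, by 0.6 kcal/mol, which counts as about the same.

Then comes the standard state. The harmonic count now carries a barrier of 42.5 kcal/mol in free energy (harmonic, 1 M) above the reactant at its lowest located minimum at ωB97M-V/def2-TZVP//B3LYP-D3(BJ)/def2-SVP in the gas phase. The count after Grimme carries a barrier of 40.9 kcal/mol in free energy (low modes after Grimme, 1 M) above the reactant at its lowest located minimum at ωB97M-V/def2-TZVP//B3LYP-D3(BJ)/def2-SVP in the gas phase.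

Now the starting point. The drawing has one reactant molecule, so the count begins from that molecule. The minimum at the reactant end of the path is a starting point of its own, and from it the step has a barrier of 40.3 kcal/mol in electronic energy above the minimum at the reactant end of the path at ωB97M-V/def2-TZVP//B3LYP-D3(BJ)/def2-SVP in the gas phase.

Where does the step lead? The path has a reaction energy in electronic energy between the minima at the two ends of the path at B3LYP-D3(BJ)/def2-SVP in the gas phase that comes to 2.2 kcal/mol. The calculation also gives a reaction energy in electronic energy between the minima at the two ends of the path at ωB97M-V/def2-TZVP//B3LYP-D3(BJ)/def2-SVP in the gas phase that comes to 1.9 kcal/mol.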